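Start at the reactant end of the path, with every bond still as drawn in `CN(C)C(=O)C[C@:2](C)([CH3:8])[Se@:6](C)=[O:1]`. Read it like any structure on a reaction scheme. Se6 holds three things: a methyl group, a double bond to O1 and a single bond to C2. C2 carries no hydrogen of its own. Its four bonds go to Se6, to a plain methyl group, to C8, which is a second methyl carbon, and to a methylene that leads on to the carbonyl of the dimethylamide group. C8 bears H8, one of its three hydrogens. O1 starts with no hydrogen on it.

Now the whole change as drawn: `CN(C)C(=O)C[C@:2](C)([CH3:8])[Se@:6](C)=[O:1]>>CN(C)C(=O)C[C:2](C)=[CH2:8].C[Se:6][OH:1]`.

The step drawn here, read from left to right, is a selenoxide syn elimination.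

On the right stand two molecules, `[CH2:8]=[C:2](C)CC(=O)N(C)C` and `C[Se:6][OH:1]`. The one with the dimethylamide group now has a double bond between C2 and C8. The other keeps the selenium, its methyl group and O1, with the former H8 now sitting on O1. Reading the two sides against each other gives the list of changes. H8-O1 forms. H8-C8 breaks. C2-Se6 breaks. So one bond forms and two break, while C8-C2 rises to a double bond and Se6-O1 drops to a single bond. The dimethylamide group, the methylene and the plain methyl group on C2 keep all their drawn bonds.

Anyone planning this step wants a few plain answers from the calculation. In all that comes, energies are given in electronic energy at B3LYP-D3(BJ)/def2-SVP in the gas phase and a barrier is counted from the minimum at the reactant end of the path, unless something else is named. As for the bonds, by bond order is meant the Wiberg bond order in the IAO basis, by charge the IAO charge.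

Where on the path does the transition state lie? The transition state comes at 53% of the stretch of the path in which the bonds change. Look there at the three bonds H8-O1, H8-C8 and C2-Se6. 53% of the way along the stretch of the path in which the bonds change, the electronic energy at B3LYP-D3(BJ)/def2-SVP in the gas phase lies 16.7 kcal/mol above the minimum at the reactant end of the path; H8-O1 measures 1.28 Å (bond order 0.41), H8-C8 measures 1.34 Å (0.49), C2-Se6 measures 2.55 Å (0.40).

How high does the step have to climb to get there? The calculation finds a barrier of 16.7 kcal/mol above the minimum at the reactant end of the path, in electronic energy at B3LYP-D3(BJ)/def2-SVP in the gas phase. Beside it stands a barrier of 24.8 kcal/mol above the minimum at the reactant end of the path, in electronic energy at ωB97M-V/def2-TZVP//B3LYP-D3(BJ)/def2-SVP in the gas phase.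

Is that transition state early or late by bond order? The three forming and breaking bonds have made 49% of their change in bond order at the transition state, on average: by that measure (under 40% early, over 60% late) it is central; where it lies on the way, in per cent of the stretch, is another measure. Along the path the bonds change in one stage.

Then return to H8, C8, O1 and the C2-Se6 bond. 100% of the way along the stretch of the path in which the bonds change, the electronic energy at B3LYP-D3(BJ)/def2-SVP in the gas phase lies 3.3 kcal/mol above the minimum at the reactant end of the path; H8-O1 measures 0.99 Å (bond order 0.81), H8-C8 measures 1.96 Å (0.07), C2-Se6 measures 2.88 Å (0.08).

The point at 100% of that stretch is not the path's end: its energy stands 13.6 kcal/mol above the minimum at the product end of the path.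

The step has a -10.3 kcal/mol reaction energy between the minima at the two ends of the path, in electronic energy at B3LYP-D3(BJ)/def2-SVP in the gas phase.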